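What sits on the reacting atoms, as drawn, before anything is assumed? In `c1ccc([N+:1](=[CH2:2])[O-:3])cc1.C/[CH:5]=[CH:4]\CC#N>>C[C@@H:5]1[O:3][N:1](c2ccccc2)[CH2:2][C@@H:4]1CC#N` a phenyl group stands on N1, C2 is a methylene end, and O3 carries the formal negative charge against the formal positive charge on N1. Across from them, C5 bears a methyl group, and C4 bears a methylene linked to the cyano group.

As drawn, from left to right, this step is a 1,3-dipolar cycloaddition of a nitrone to an alkene.

Partner A is `[CH2:2]=[N+:1]([O-:3])c1ccccc1`, which bears N1, C2 and O3, and partner B is `C/[CH:5]=[CH:4]\CC#N`, which bears C4 and C5.

Which bonds have to change? C2-C4 forms and O3-C5 forms, so a ring of five atoms closes. C2-N1 drops to a single bond. C4-C5 drops to a single bond.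

What could be said before any calculation? The forecaster expected C2-C4 to be further along than O3-C5 at the transition state because it thought the carbon end of the dipole softer. It reasoned that the nitrile-bearing substituent on C4 would lower the energy of that contact. The carbon-oxygen distance should then be the longer of the two. The forecaster reasoned that bonds forming at two substituted carbons would raise the barrier. It thought that the loss of translational and rotational freedom would add a further penalty in free energy.

Those are claims, so each needs testing against a number. What does the transition state look like? The reacting atoms form a ring of five atoms there, in the endo arrangement, with methyl as the reference group. How long are the two new contacts at that point? The optimised structure has C2-C4 at 2.18 Å and O3-C5 at 2.18 Å at the transition state. For scale, the calculation has a C2-C4 distance of 1.54 Å at the product end of the path and an O3-C5 distance of 1.45 Å.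

On the carbon-carbon contact: the blind forecast of 2.20 Å for C2-C4 at the transition state proved 0.02 Å too long, which counts as a hit. The forecast of 2.38 Å for O3-C5 proved 0.20 Å too long.

A distance says nothing directly about bonding, so how far has each bond come? Here, by bond order is meant the Wiberg bond order in the IAO basis, by charge the IAO charge, at B3LYP-D3(BJ)/def2-SVP. In the calculation, C2-C4 has made 39% of its change in bond order at the transition state, and O3-C5 has made 33% of its change in bond order. As for the relative progress of the two contacts, the blind forecast that C2-C4 would be further along than O3-C5 at the transition state has the numbers leaning in its favour: they put C2-C4 ahead, though not by enough on every measure for a firm call.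

What of the bonds already present among the reacting atoms? The saddle point has C2-N1 with a bond order of 1.35 at the transition state, C4-C5 with a bond order of 1.50 and N1-O3 with a bond order of 1.21.

Where between reactant and product does this structure lie? This is an early transition state. Is there any intermediate stop on the way? The path has a single stage.

Energies come next, and energies are given in free energy (harmonic, 1 atm) at ωB97X-D/def2-TZVP//B3LYP-D3(BJ)/def2-SVP in the gas phase and a barrier is counted from the complex of the two partners, unless something else is named. What does it cost to bend each partner into shape? The electronic distortion energy of partner B at B3LYP-D3(BJ)/def2-SVP in the gas phase, 9.2 kcal/mol, is smaller than that of partner A, 11.8 kcal/mol. What do the bent partners get back from each other? Their contact brings an electronic interaction energy of -19.6 kcal/mol between the two distorted partners at the transition state at B3LYP-D3(BJ)/def2-SVP in the gas phase.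

How high is the barrier, then? The calculation gives a 20.8 kcal/mol barrier above the complex of the two partners, in free energy (harmonic, 1 atm) at ωB97X-D/def2-TZVP//B3LYP-D3(BJ)/def2-SVP in the gas phase. The blind forecast of 24.5 kcal/mol for the barrier in free energy (harmonic, 1 atm) above the complex of the two partners at ωB97X-D/def2-TZVP//B3LYP-D3(BJ)/def2-SVP in the gas phase proved 3.7 kcal/mol too high.

Where does the step end? It closes with a -23.1 kcal/mol reaction energy between the minima at the two ends of the path, in free energy (harmonic, 1 atm) at ωB97X-D/def2-TZVP//B3LYP-D3(BJ)/def2-SVP in the gas phase.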